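Which bonds have to be made and broken in this reaction, `COC(=O)[C:9](C#N)=[N+:3]=[N-:7].N#C[CH:2]=[CH2:4]>>COC(=O)[C@:9]1(C#N)[N:3]=[N:7][CH2:4][C@H:2]1C#N`? Two bonds form, C9-C2 and N7-C4. No bond breaks outright. C9-N3 drops to a single bond, and C2-C4 drops to a single bond.

What does each reactant bring to these changes? The diazo compound `COC(=O)[C:9](C#N)=[N+:3]=[N-:7]` has C9 carrying a methyl ester group and a cyano group. C9 is double-bonded to N3, and N3 is double-bonded to N7. As drawn, N3 bears the formal positive charge and N7 the formal negative charge. The alkene `[CH2:4]=[CH:2]C#N` has two carbons joined by a double bond: C2 bears a cyano group and one hydrogen, and C4 is the methylene end.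

Which ends are joined? C9 bonds to C2, so the two carbons that carry cyano groups become neighbours. N7 bonds to C4, so the outer nitrogen of the diazo group takes the methylene end.

What stands at the end of the step? The product `COC(=O)[C@:9]1(C#N)[N:3]=[N:7][CH2:4][C@H:2]1C#N` is a five-membered ring that runs C9, N3, N7, C4, C2 and back to C9. N3 and N7 are joined by a double bond as drawn, and the formal charges are gone. C9 is a quaternary ring carbon holding the ester and cyano groups, C2 keeps its cyano group and its hydrogen, and C4 is a ring methylene. Both C9 and C2 are stereocentres as drawn.

What shape does the saddle point take? At the transition state the reacting atoms form a ring of five atoms, and the calculation describes the ester carbonyl group as s-cis to the reacting C9-N3 double bond. C9-C2 and N7-C4 form in the same step.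

How high is this saddle point?

Each number in a solvent rests on single points at the gas-phase geometries, in electronic energy at B3LYP-D3(BJ)/def2-SVP, and is set against the gas phase; the barrier is counted from the complex of the two partners; up to 0.5 kcal/mol counts as about the same. The calculation finds a barrier of 25.8 kcal/mol in the gas phase for this step. The conductor-like model lowers the barrier by 2.7 kcal/mol in acetonitrile and lowers it by 1.4 kcal/mol in toluene. SMD lowers the barrier by 3.6 kcal/mol in acetonitrile and lowers it by 1.3 kcal/mol in toluene. The two continuum models part most for acetonitrile: SMD gives a barrier 0.9 kcal/mol lower than the conductor-like model.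

By charge is meant the IAO charge. The labelled atoms are C9, N3 and N7 of the diazo group and C2 and C4 of the alkene, and at them C9-C2 and N7-C4 form and C9-N3 and C2-C4 drop to single bonds. The labelled atoms bear 0.23 e less charge, whatever its sign, at the transition state than at the reactant end of the path. Take 100 steps computed alike whose labelled atoms bear over 0.10 e less charge, signs aside, at the transition state: acetonitrile in the conductor-like model lowers the barrier in 31 of them, leaves it about the same in 35 and raises it in 34; this step is among the 31 with the lower barrier; in SMD acetonitrile lowers this step's barrier.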